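Each of the two lactones `CO[C:6]1=[C:7](F)[CH2:4][C:9](=O)[O:3][CH2:8]1` and `CO[C:6]1=[C:7](O[Si](C)(C)C)[CH2:4][C:9](=O)[O:3][CH2:8]1` has a six-membered ring of C6, C7, C4, C9, O3 and C8, with a double bond between C6 and C7 and a methoxy group on C6. C4 is a methylene group between C7 and the carbonyl carbon C9, and C8 is a methylene group between C6 and the ring oxygen O3. The two compounds differ in one group only: C7 carries fluorine in the fluoro member and a trimethylsiloxy group in the trimethylsiloxy member. Carbon dioxide leaves the ring as C4-C9 and C8-O3 break, O3-C9 rises to a double bond, C4-C7 and C6-C8 rise to double bonds, and C7-C6 drops to a single bond. For the fluoro member the whole step reads `CO[C:6]1=[C:7](F)[CH2:4][C:9](=O)[O:3][CH2:8]1>>CO[C:6]([C:7](F)=[CH2:4])=[CH2:8].O=[C:9]=[O:3]`. The varied group stands on an atom that keeps both its ring neighbours and is bonded to C4, an atom that loses a bond.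

The forecaster pictured positive character that would build at C8 and be relayed through the double bond toward C7. The forecaster reasoned that the lone pairs on the oxygen of the trimethylsiloxy group would feed this charge directly. The forecaster judged that fluorine would help much less, with inductive withdrawal cancelling its weak donation. The forecaster expected the trimethylsiloxy member to have the lower barrier by a clear margin.

What follows is electronic energy at ωB97M-V/def2-TZVP on geometries from B3LYP-D3(BJ)/def2-SVP in the gas phase wherever nothing else is named, with each barrier counted from the reactant at its lowest located minimum. The blind forecast that the trimethylsiloxy member would have the lower barrier holds: the barrier in electronic energy above the reactant at its lowest located minimum at ωB97M-V/def2-TZVP//B3LYP-D3(BJ)/def2-SVP in the gas phase for the trimethylsiloxy member, 36.6 kcal/mol, is lower than that for the fluoro member, 44.3 kcal/mol. On the size of the gap, the blind forecast of 3.0 kcal/mol for the gap by which the trimethylsiloxy member would lie below the other, both barriers taken in electronic energy above the reactant at its lowest located minimum at ωB97M-V/def2-TZVP//B3LYP-D3(BJ)/def2-SVP in the gas phase, came out 4.7 kcal/mol too small. In the calculation, the barrier in electronic energy above the reactant at its lowest located minimum at ωB97M-V/def2-TZVP//B3LYP-D3(BJ)/def2-SVP in the gas phase of the fluoro member lies 7.7 kcal/mol above that of the trimethylsiloxy member.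

Charges are IAO charges and bond orders are Wiberg bond orders in the IAO basis, at B3LYP-D3(BJ)/def2-SVP. The bonds to ask about next are the two that break, C4-C9 and C8-O3. At the transition state of the fluoro member, C4-C9 is less advanced than C8-O3, and C8-O3 is further along than C4-C9 at the transition state of the trimethylsiloxy member. For the evenness of the bond changes, the synchronicity at the transition state of the trimethylsiloxy member, 0.48, is smaller than that at the transition state of the fluoro member, 0.59. The transition state is central in both members. The two members are about the same in the mean share of their change in bond order that the two breaking bonds have made, the charge on C4, the charge on C8 and the charge on C9, all at the transition state. On O3, the atom that ends up in carbon dioxide, the charge on O3 at the transition state of the trimethylsiloxy member, -0.47 e, is more negative than that at the transition state of the fluoro member, -0.44 e.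

The step ends in the dienes `C=C(F)C(=C)OC` and `C=C(OC)C(=C)O[Si](C)(C)C`, each beside carbon dioxide. The reaction energy in electronic energy between the separate, relaxed molecules of the two sides at ωB97M-V/def2-TZVP//B3LYP-D3(BJ)/def2-SVP in the gas phase for the trimethylsiloxy member, -3.7 kcal/mol, is higher than that for the fluoro member, -5.3 kcal/mol. For the level that supplied the geometries, the barrier in electronic energy above the reactant at its lowest located minimum at B3LYP-D3(BJ)/def2-SVP in the gas phase for the trimethylsiloxy member, 30.8 kcal/mol, is lower than that for the fluoro member, 39.8 kcal/mol.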